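`CC[CH:6]=[C:2]=O.FC(F)(F)C=[C:7]=[O:8]`

Two bonds form in this reaction, C6-C7 and C2-O8, and C6-C2 and C7-O8 each drop to a single bond; no bond is drawn as breaking outright. The equation as drawn shows the two ends of the step and the atoms that link them, and it shows no path between those ends.

Both starting molecules are ketenes. One is ethylketene, `CC[CH:6]=[C:2]=O`. Its C6 is the terminal carbon of the cumulated chain and carries an ethyl group and one hydrogen, and its C2 is the central carbon, bound to the terminal oxygen. The other is trifluoromethylketene, `FC(F)(F)C=[C:7]=[O:8]`. Here C7 is the central carbon and O8 the terminal oxygen, and the unlabelled carbon at the far end of the chain carries one hydrogen and the trifluoromethyl group. The ethyl group therefore stands directly on a reacting atom, whereas the trifluoromethyl group stands on the carbon next to C7, which is itself not a reacting atom. Each ketene supplies two ring atoms: ethylketene gives a carbon pair, and trifluoromethylketene gives a carbon and its oxygen.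

The product is `CC[C@H:6]1[C:2](=O)[O:8]/[C:7]1=C\C(F)(F)F`. It has a four-membered ring. Going round that ring, one meets C6, C2, O8 and C7, and then C6 again. C2 retains its own oxygen as a carbonyl group outside the ring, and with O8 as its ring neighbour it forms the ester linkage. C7 retains its double bond to the unlabelled carbon, and this double bond now lies outside the ring. The ethyl group and the hydrogen end up on C6, a ring carbon drawn with a defined configuration. The trifluoromethyl group ends up on the outer carbon of the exocyclic double bond, one atom away from the ring.

This reaction's class has a card, which rests on 35 reactions of our own computing; each is, as drawn, a [2+2] cycloaddition of two ketenes to a 4-alkylidene beta-lactone (the diketene type), and has a path that joins its two ends; all of them pair two monosubstituted ketenes, have an acceptor group, an alkyl group or a group bound through O, N, S or Se as their varied group, and have 11 to 14 non-hydrogen atoms in all. The level is ωB97M-V/def2-TZVP//B3LYP-D3(BJ)/def2-SVP in the gas phase, the energies are electronic, and a barrier counts from the separated molecules. The card's barriers have a median of 18.5 kcal/mol; eight of ten lie between 11.2 kcal/mol and 25.5 kcal/mol. As an estimate for a member left out, the median of the others has a mean absolute error of 4.8 kcal/mol; for 26% of the members it lies within two kcal/mol. Made without this reaction, the estimate is 18.9 kcal/mol. The calculation gives a barrier of 13.6 kcal/mol. This barrier lies inside the span in which eight of ten of the card's barriers lie. The estimate came out 5.3 kcal/mol too high, a miss about as large as the card's mean error of 4.8 kcal/mol. At the saddle point, for C6-C7 the card's middle eight tenths run from 1.63 Å to 1.89 Å, the card's estimate is 1.71 Å, the calculated length 1.72 Å; for C2-O8 the card's middle eight tenths run from 2.35 Å to 2.48 Å, the card's estimate is 2.41 Å, the calculated length 2.40 Å. As judged by how far its bonds have changed, the saddle point is early.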